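Before any energy, what do the structures themselves tell? The step as drawn is `C[C:1]([CH:8]=[CH2:5])=[CH2:2].O=C1C=CC(=O)[CH:6]=[C:9]1Br>>C[C:1]1=[CH:8][CH2:5][C@:9]2(Br)C(=O)C=CC(=O)[C@@H:6]2[CH2:2]1`. C1 carries the methyl group and stands between C2 and C8, while C2 and C5 are the two methylene ends of the diene. On the quinone ring of six atoms, C9 carries the bromine, C6 carries a hydrogen, and each of the two is joined to a carbonyl carbon.

Which bonds have to change? C5-C9 and C2-C6 are the new bonds, C9-C6, C1-C2 and C5-C8 each drop to a single bond, and C8-C1 rises to a double bond. As drawn, from left to right, this step is a Diels-Alder reaction. The reacting atoms form a ring of six atoms at the transition state, in an endo arrangement.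

What should that cost? The forecaster reasoned that the two carbonyl groups around the reacting double bond and the bromine on C9 should pull the barrier down. And what should the step release? The forecaster reasoned that the reaction energy should be strongly negative because two pi bonds become two sigma bonds. It judged that the substitution at C9 and the lost conjugation of the quinone would temper this only slightly.

What must be fixed before an energy means anything? Here the level is ωB97M-V/def2-TZVP//B3LYP-D3(BJ)/def2-SVP in the gas phase, energies are told in electronic energy and a barrier is measured from the separated molecules, save where something else is named. On those terms, the calculation gives a barrier of 12.9 kcal/mol in electronic energy above the separated molecules at ωB97M-V/def2-TZVP//B3LYP-D3(BJ)/def2-SVP in the gas phase. The blind forecast of 12.0 kcal/mol for the barrier in electronic energy above the separated molecules at ωB97M-V/def2-TZVP//B3LYP-D3(BJ)/def2-SVP in the gas phase turned out 0.9 kcal/mol too low, which counts as a hit.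

Is one number enough to speak of the barrier? Level after level on the same structures (the saddle point and the minima on both sides, from B3LYP-D3(BJ)/def2-SVP), the barrier in electronic energy above the separated molecules in the gas phase reads 6.0 kcal/mol at B3LYP-D3(BJ)/def2-SVP, 19.2 kcal/mol at B3LYP/6-31G(d), 7.1 kcal/mol at PBE0-D3(BJ)/def2-TZVP, 10.1 kcal/mol at ωB97X-D/def2-SVP and 12.9 kcal/mol at ωB97M-V/def2-TZVP. What does each shift amount to, taken from the level that supplied the geometry? From B3LYP-D3(BJ)/def2-SVP to B3LYP/6-31G(d)//B3LYP-D3(BJ)/def2-SVP the barrier, counted from the separated molecules, rises by 13.2 kcal/mol; both barriers are in electronic energy in the gas phase. Next, from B3LYP-D3(BJ)/def2-SVP to PBE0-D3(BJ)/def2-TZVP//B3LYP-D3(BJ)/def2-SVP the barrier, counted from the separated molecules, rises by 1.1 kcal/mol; both barriers are in electronic energy in the gas phase. For the third pair, from B3LYP-D3(BJ)/def2-SVP to ωB97X-D/def2-SVP//B3LYP-D3(BJ)/def2-SVP the barrier, counted from the separated molecules, rises by 4.1 kcal/mol; both barriers are in electronic energy in the gas phase.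

Where does the step lead? The path has a reaction energy that comes to -39.4 kcal/mol in electronic energy between the minima at the two ends of the path at B3LYP-D3(BJ)/def2-SVP in the gas phase. The same path has a reaction energy that comes to -43.6 kcal/mol in electronic energy between the minima at the two ends of the path at ωB97M-V/def2-TZVP//B3LYP-D3(BJ)/def2-SVP in the gas phase. The step has a reaction energy that comes to -47.4 kcal/mol in electronic energy between the separate, relaxed molecules of the two sides at ωB97M-V/def2-TZVP//B3LYP-D3(BJ)/def2-SVP in the gas phase. On the energy of the whole step, the blind forecast of -38.0 kcal/mol for the reaction energy in electronic energy between the separate, relaxed molecules of the two sides at ωB97M-V/def2-TZVP//B3LYP-D3(BJ)/def2-SVP in the gas phase turned out 9.4 kcal/mol too high.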